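In `C=[C:6](C)[NH:3]N.C/[N:5]=[CH:1]\N>>C=[C:6](C)[N:5](C)[C@H:1](N)[NH:3]N` the bonds to be made are C1-N3 and N5-C6, and the bond to be broken is N3-C6. Steps of two public data sets, computed anew, with the same pattern of forming, breaking and order-changing bonds between the same elements make up its class. One reactant, `C=[C:6](C)[NH:3]N`, is a hydrazine with an isopropenyl group on one of its two nitrogens. That nitrogen is N3: it bears one hydrogen, the unsubstituted amino nitrogen and C6. C6 in turn carries a methyl group and is joined by a double bond to a methylene end. The other reactant, `C/[N:5]=[CH:1]\N`, is an amidine. Its carbon, C1, bears one hydrogen and an amino group and is doubly bonded to N5; N5 carries a methyl group and no hydrogen. All three species are drawn without formal charges, and neither reactant holds a ring. Each reactant brings one pair of bonded reacting atoms: N3 with C6, and C1 with N5. Beside the three changes named above, C1-N5 drops to a single bond. The isopropenyl group thus passes from N3 to N5, and the double bond between C6 and its methylene end stands in the product as drawn in the reactant. No hydrogen changes its atom. At the saddle point the reacting atoms C1, N3, C6 and N5 form a ring of four atoms. The product `C=[C:6](C)[N:5](C)[C@H:1](N)[NH:3]N` holds two new bonds: C1 now bears N3 beside N5, its hydrogen and its amino group, four different substituents on a saturated carbon drawn with one definite configuration, and N5 now bears C6 beside C1 and its methyl group. Geometries from B3LYP-D3(BJ)/def2-SVP; on them electronic energies in the gas phase, barriers from the separated molecules. Between M06-2X/def2-TZVP and ωB97M-V/def2-TZVP this step's barrier moves by -1.7 kcal/mol: from 56.4 kcal/mol to 54.7 kcal/mol. In its class, 106 steps computed alike, the same change comes to -0.8 kcal/mol in the median and to between -1.7 kcal/mol and 0.0 kcal/mol in eight of ten: this step lies at the lower edge of that span. In eight of ten or more of these steps the class's median, added to the barrier at M06-2X/def2-TZVP, gave the barrier at ωB97M-V/def2-TZVP to within 0.9 kcal/mol: on a next step of the class computed alike allow for that much. This step's own sum, 55.6 kcal/mol, misses its barrier at ωB97M-V/def2-TZVP by 0.9 kcal/mol: within the allowance; taken as it is, the barrier at M06-2X/def2-TZVP misses that at ωB97M-V/def2-TZVP by 1.7 kcal/mol; this step is one of the 106 steps counted.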